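`C[BH-:9](C)/[O+:1]=[CH:7]/CC1CCCC1`

Two methyl groups and the hydrogen H9 sit on the boron B9 of the reactant, and one hydrogen and a methylene group sit on C7, in `C[BH-:9](C)/[O+:1]=[CH:7]/CC1CCCC1>>C[B:9](C)[O:1][CH2:7]CC1CCCC1`. As drawn, from left to right, this step is a hydride shift from boron to carbon in the Lewis adduct of a borane and a carbonyl compound. In the reactant, B9 bears the formal negative charge, while O1, joined to B9 and doubly bonded to C7, bears the formal positive charge. The methylene group on C7 links that carbon to one carbon of a saturated ring of five carbons. Between the named atoms, the H9-C7 bond forms and the B9-H9 bond breaks, and C7-O1 drops to a single bond. C7 in the product is a methylene carbon, with the former H9 as its second hydrogen. The product carries formal charges on none of its atoms. Its B9 has three bonds, to the two methyl carbons and to O1, and its O1 has two, to B9 and to C7. Every barrier here is an electronic energy at B3LYP-D3(BJ)/def2-SVP; a solvent model enters by single points alone, on the geometries optimised in the gas phase; the zero of every barrier is the reactant at its lowest located minimum. This step has a barrier of 12.4 kcal/mol in the gas phase and one of 14.0 kcal/mol in a conductor-like polarizable continuum model of toluene, and the shift is +1.6 kcal/mol. In the class as counted, 257 steps, the shift of the barrier has +1.5 kcal/mol as its median and +1.1 kcal/mol to +1.9 kcal/mol as the span of eight in ten; this step belongs to those counted and lies within that span. Where a further step of this class comes in, the class's rule gives that step's barrier in the conductor-like model of toluene as the one in the gas phase plus 1.5 kcal/mol; the margin on that is 0.4 kcal/mol, the farthest that the span runs from its median; the margin speaks of the shift alone and leaves open whether the continuum model is right. With this step's own numbers the rule reads 12.4 kcal/mol plus 1.5 kcal/mol, or 13.9 kcal/mol; the calculation in the conductor-like model of toluene gives 14.0 kcal/mol, and that leaves 0.1 kcal/mol, inside the margin; had nothing been added, 1.6 kcal/mol would lie between the two.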